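Read the groups off the drawing: `O=c1o[cH:8][cH:9][cH:1][cH:2]1.CS[C:3](C)=[CH2:7]>>CS[C@@:3]1(C)[C@H:8]2OC(=O)[C@H:2]([CH:1]=[CH:9]2)[CH2:7]1`. In the ring of the left-hand molecule, C8 carries the ring oxygen and C2 stands next to the carbonyl carbon, with C9 and C1 between them. In the alkene, C3 carries a methyl group and a methylthio group, while C7 is a bare methylene end. Two bonds form, C2-C7 and C8-C3. C1-C9 rises to a double bond, and C2-C1, C9-C8 and C7-C3 each drop to a single bond.

The step drawn here, read from left to right, is a Diels-Alder reaction of a 2-pyrone with an alkene.

The forecaster reasoned that the ring would have to give up part of its delocalization on the way to the transition state. It thought the carbon that turns quaternary would cost energy as well. It reasoned that the sulfur group should pay some of this back through a donor-acceptor match. The forecaster concluded that the barrier should stand somewhat above that of simple cycloadditions. The forecaster reasoned that two sigma bonds replacing two pi bonds should release a lot of energy. It expected the lost delocalization and the bridged bicyclic lactone to take part of that back, and it guessed a moderately exothermic step.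

The level is ωB97M-V/def2-TZVP//B3LYP-D3(BJ)/def2-SVP in the gas phase, the energies are given in electronic energy and a barrier is counted from the separated molecules, unless something else is named. The saddle point carries a 24.0 kcal/mol barrier at ωB97M-V/def2-TZVP//B3LYP-D3(BJ)/def2-SVP in the gas phase, in electronic energy, above the separated molecules. The blind forecast of 25.0 kcal/mol for the barrier in electronic energy above the separated molecules at ωB97M-V/def2-TZVP//B3LYP-D3(BJ)/def2-SVP in the gas phase turned out 1.0 kcal/mol too high, which counts as a hit.

That figure is bare electronic energy, and the other kinds of energy can be taken in turn. With zero-point energy, the calculation has a 25.7 kcal/mol barrier at ωB97M-V/def2-TZVP//B3LYP-D3(BJ)/def2-SVP in the gas phase, in electronic energy with zero-point energy, above the separated molecules. The enthalpy of activation is the heat that must go in, at constant pressure, to bring the starting molecules to the transition state. Next comes a 24.8 kcal/mol barrier at ωB97M-V/def2-TZVP//B3LYP-D3(BJ)/def2-SVP in the gas phase, in enthalpy, above the separated molecules. Free energy brings a 39.8 kcal/mol barrier at ωB97M-V/def2-TZVP//B3LYP-D3(BJ)/def2-SVP in the gas phase, in free energy (harmonic, 1 atm), above the separated molecules. The Grimme treatment of the low modes gives a 39.9 kcal/mol barrier at ωB97M-V/def2-TZVP//B3LYP-D3(BJ)/def2-SVP in the gas phase, in free energy (low modes after Grimme, 1 atm), above the separated molecules. Changing the standard state gives a 37.9 kcal/mol barrier at ωB97M-V/def2-TZVP//B3LYP-D3(BJ)/def2-SVP in the gas phase, in free energy (harmonic, 1 M), above the separated molecules. The same change with the low modes after Grimme gives a 38.0 kcal/mol barrier at ωB97M-V/def2-TZVP//B3LYP-D3(BJ)/def2-SVP in the gas phase, in free energy (low modes after Grimme, 1 M), above the separated molecules.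

So far the count has begun at the separated molecules. It can also begin at the complex of the two partners, the minimum at the reactant end of the path. From there the climb is a 31.0 kcal/mol barrier at ωB97M-V/def2-TZVP//B3LYP-D3(BJ)/def2-SVP in the gas phase, in electronic energy, above the complex of the two partners. In free energy the same start gives a 34.9 kcal/mol barrier at ωB97M-V/def2-TZVP//B3LYP-D3(BJ)/def2-SVP in the gas phase, in free energy (harmonic, 1 atm), above the complex of the two partners. How far apart do the two zeros lie? Counted from the complex of the two partners the barrier in electronic energy at B3LYP-D3(BJ)/def2-SVP in the gas phase is 9.4 kcal/mol higher than counted from the separated molecules. One caution: in a basis of this size each partner borrows the other's basis functions once the two are close, which lowers the complex and the transition state by a few kcal/mol against the separated molecules (basis-set superposition).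

Where does the step lead? The step comes with a reaction energy of -26.5 kcal/mol at ωB97M-V/def2-TZVP//B3LYP-D3(BJ)/def2-SVP in the gas phase, in electronic energy, between the separate, relaxed molecules of the two sides. The blind forecast of -22.0 kcal/mol for the reaction energy in electronic energy between the separate, relaxed molecules of the two sides at ωB97M-V/def2-TZVP//B3LYP-D3(BJ)/def2-SVP in the gas phase turned out 4.5 kcal/mol too high. The path has a reaction energy of -19.5 kcal/mol at ωB97M-V/def2-TZVP//B3LYP-D3(BJ)/def2-SVP in the gas phase, in electronic energy, between the minima at the two ends of the path. The path also shows a reaction energy of -12.7 kcal/mol at B3LYP-D3(BJ)/def2-SVP in the gas phase, in electronic energy, between the minima at the two ends of the path.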